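`N#CC[N:1]=[N+:4]=[N-:6].C[C:9](C1CC1)=[CH2:8]>>C[C@:9]1(C2CC2)[N:6]=[N:4][N:1](CC#N)[CH2:8]1`

`N#CC[N:1]=[N+:4]=[N-:6].C[C:9](C)=[CH2:8]>>C[C:9]1(C)[N:6]=[N:4][N:1](CC#N)[CH2:8]1`

The two reactions shown share their class: either one, taken from left to right as drawn, is a 1,3-dipolar cycloaddition of an azide to an alkene.

Same in both members: the azide, with a cyanomethyl group on N1, then N4 carrying the formal plus charge and N6 the formal minus charge. The alkene in each also has a methylene end, C8, double-bonded to C9, and C9 carries a methyl group. The left-hand side of each reaction is therefore two separate molecules, azide and alkene. The right-hand side of each is one molecule holding a ring of five atoms, N1, N4, N6, C9 and C8, with no formal charges left. New on the right, and identical for both members, are two bonds: N1-C8 and N6-C9. C8-C9 drops to a single bond, and N1-N4 drops to a single bond. The one group that changes is the other substituent on C9: a cyclopropyl ring in the cyclopropyl member, a second methyl group in the methyl member. C9 is itself an atom whose bonds change, which puts this group directly on a reacting atom on both sides: on the left on the alkene carbon, on the right on the ring carbon bonded to N6 and C8.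

Structures are not part of the comparison: reactants and products are those optimised at B3LYP-D3(BJ)/def2-SVP for both levels; both reaction energies are defined alike: the difference between the separate, relaxed molecules of the two sides, with the left-hand side subtracted; which member has the lower, that is the more negative, reaction energy is said only for differences above 1.0 kcal/mol; neither the kind of energy nor the medium changes: each number is an electronic reaction energy in the gas phase.

The reaction energies at B3LYP-D3(BJ)/def2-SVP are -32.9 kcal/mol (the cyclopropyl member) and -31.8 kcal/mol (the methyl member); the difference comes to 1.1 kcal/mol, and the lower value belongs to the cyclopropyl member.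

At ωB97M-V/def2-TZVP the cyclopropyl member shows a reaction energy of -35.8 kcal/mol, the methyl member one of -35.1 kcal/mol, 0.7 kcal/mol from each other: no lower member is named.

The difference, the methyl member's reaction energy less the cyclopropyl member's, is what a formal exchange would cost or give: the methyl member's reaction forwards together with the cyclopropyl member's backwards.

Putting ωB97M-V/def2-TZVP in place of B3LYP-D3(BJ)/def2-SVP shifts the cyclopropyl member's reaction energy by -2.9 kcal/mol and the methyl member's by -3.3 kcal/mol: the difference goes from +1.1 kcal/mol to +0.7 kcal/mol, a change of 0.4 kcal/mol.

From 505 reactions of this class 490 pairs were formed and counted: by size, reaction energies shift by 2.9 kcal/mol in the median and differences change by 0.4 kcal/mol; eight in ten differences change by no more than 0.9 kcal/mol; for the 350 pairs that can be ranked at B3LYP-D3(BJ)/def2-SVP, the ranking at ωB97M-V/def2-TZVP is the same in 297, reversed in 3 and too close to call in 50; this pair was itself counted.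

For a pair of the class that was not counted, take the difference as it stands at B3LYP-D3(BJ)/def2-SVP and use that value at ωB97M-V/def2-TZVP: eight pairs out of ten stay within 0.9 kcal/mol; the ranking is kept in 297 of 350 ranked pairs; for a single reaction energy the median shift is 2.9 kcal/mol, two times the difference's 0.4 kcal/mol or more; the accuracy of either level is not what these counts test.

Held against that rule, this pair's difference changes by 0.4 kcal/mol, within the rule's 0.9 kcal/mol; the ranking that can be given at B3LYP-D3(BJ)/def2-SVP, with the cyclopropyl member lower, is too close to call at ωB97M-V/def2-TZVP.

How often such an estimate holds was counted on some computed cases of the class; for further cases it may hold less often.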